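Question: for the rearrangement `C=C1O[CH2:3][N+:6]1(C)[O-:2]>>C=C1O[CH2:3][O:2][N:6]1C`, what would one forecast from the structures alone for the transition state and the barrier, and what does the calculation give?

On seeing the structures, the forecaster thought of a shift of a carbon from nitrogen to oxygen inside an amine oxide. The drawn structures show the following. In the reactant `C=C1O[CH2:3][N+:6]1(C)[O-:2]` the methylene carbon C3 and the nitrogen N6 belong to a four-membered ring, N6 carries a formal positive charge, and O2 sits on N6 with a formal negative charge. In the product `C=C1O[CH2:3][O:2][N:6]1C` O2 stands between C3 and N6, the ring has five members and no formal charges remain. Two bonds change: C3-O2 forms and C3-N6 breaks. The three reacting atoms make a three-membered ring at the transition state.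

The forecaster reasoned that the growth of the ring and the loss of the formal charges should make the product much more stable than the reactant. The forecaster argued that the ring oxygen next to C3 could lend a lone pair to C3 as its bond to nitrogen lengthens, so that the departing carbon would be stabilised. The forecaster concluded that these two effects should bring the barrier well below that of an ordinary amine oxide. Since the step was expected to release energy, the forecaster held that the transition state should look like the reactant. The breaking bond was expected to be only moderately stretched, and the forming bond was expected to be still rather long.

Now the calculation, geometry before energy. The saddle point has C3-O2 at 2.03 Å and C3-N6 at 1.79 Å at the transition state. For what comes next, by bond order is meant the Wiberg bond order in the IAO basis, by charge the IAO charge, at B3LYP-D3(BJ)/def2-SVP on the data set's geometries. The calculation gives C3-O2 with a bond order of 0.32 at the transition state and C3-N6 with a bond order of 0.51. On how far each bond has come: C3-O2 has made 25% of its change in bond order, and C3-N6 has made 41% of its change in bond order. For the pair, the two forming and breaking bonds have made 33% of their change in bond order on average. The charges at the three reacting atoms are a charge of 0.05 e on N6, a charge of 0.16 e on C3 and a charge of -0.59 e on O2.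

The question of height needs a convention: what follows is electronic energy at B3LYP-D3/TZVP in the gas phase wherever nothing else is named, with each barrier counted from the reactant as the data set optimised it on its own. The energies are the RGD1 data set's own, at B3LYP-D3/TZVP; the set assigned the saddle point to this reaction with a trained classifier and reports no path followed from it at a DFT level; bond orders and charges are ours, at B3LYP-D3(BJ)/def2-SVP on the data set's geometries. The calculation gives a 45.8 kcal/mol barrier in electronic energy at B3LYP-D3/TZVP in the gas phase (above the reactant as the data set optimised it on its own). For the balance between the two sides it gives a reaction energy of -36.9 kcal/mol in electronic energy at B3LYP-D3/TZVP in the gas phase (between the molecules of the two sides, each as the data set optimised it on its own). For the way back it gives an 82.7 kcal/mol reverse barrier in electronic energy at B3LYP-D3/TZVP in the gas phase (above the product as the data set optimised it on its own).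

The verdicts come guess by guess. On the look of the transition state: the blind forecast that the transition state would be early holds: this is an early transition state. On the forming bond: the blind forecast of 2.10 Å for C3-O2 at the transition state came out 0.07 Å too long, which counts as a hit. On the breaking bond: the forecast of 2.02 Å for C3-N6 came out 0.23 Å too long. On the height: the blind forecast of 21.0 kcal/mol for the barrier in electronic energy at B3LYP-D3/TZVP in the gas phase (above the reactant as the data set optimised it on its own) came out 24.8 kcal/mol too low.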